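I start at the reactant end, with the two partners as drawn. The whole step reads `C=C/[CH:4]=[N+:5](\C)[CH2-:7].C[C:8]#[C:1]c1ccoc1>>C=C[C@H:4]1[N:5](C)[CH2:7][C:1](c2ccoc2)=[C:8]1C`. The step drawn here, read from left to right, is a 1,3-dipolar cycloaddition of an azomethine ylide to an alkyne.

I take the ylide, `C=C/[CH:4]=[N+:5](\C)[CH2-:7]`. N5 carries the positive formal charge and is double-bonded to C4. C7 is a methylene end with the negative formal charge, single-bonded to N5. A methyl group also sits on N5. C4 holds one hydrogen and a vinyl group.

Now the alkyne, `C[C:8]#[C:1]c1ccoc1`. C8 and C1 share the triple bond. C8 bears a methyl group. C1 bears the furan ring. The drawing changes nothing inside that ring, and nothing in the vinyl group.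

Next I find the same atoms in the product, `C=C[C@H:4]1[N:5](C)[CH2:7][C:1](c2ccoc2)=[C:8]1C`. C4 is joined to C8. C7 is joined to C1. So two bonds form, C4-C8 and C7-C1, and a ring closes through N5. That ring holds C4, N5, C7, C1 and C8. C4-N5 drops to a single bond. C8-C1 is a double bond in the product, with the methyl group still on C8 and the furan ring still on C1. The formal charges on N5 and C7 are gone.

So the drawing gives me the bonds. It gives me no height and no place on the path. Those I must take from the calculation.

I fix my terms. Energies are given in electronic energy at B3LYP-D3(BJ)/def2-SVP in the gas phase and a barrier is counted from the complex of the two partners, unless something else is named. Also, by bond order is meant the Wiberg bond order in the IAO basis.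

I look at the pairs C4 with C8 and C7 with C1. The point at 24% of the stretch of the path in which the bonds change has an electronic energy at B3LYP-D3(BJ)/def2-SVP in the gas phase of 8.2 kcal/mol above the complex of the two partners, with 2.60 Å for C4-C8 (bond order 0.14), 2.47 Å for C7-C1 (0.17).

How high is the barrier? The calculation gives a barrier that comes to 8.5 kcal/mol above the complex of the two partners, in electronic energy at B3LYP-D3(BJ)/def2-SVP in the gas phase. Beside it stands a barrier that comes to 8.9 kcal/mol above the complex of the two partners, in electronic energy at ωB97M-V/def2-TZVP//B3LYP-D3(BJ)/def2-SVP in the gas phase.

Where does the transition state lie? The transition state comes at 31% of the stretch of the path in which the bonds change.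

How far have the two forming bonds come there? At the transition state the two forming bonds stand, on average, at 21% of their change in bond order; under 40% counts as early and over 60% as late, so it is early; the per cent of the stretch measures something else, the place on the way. The path has a single stage.

Now I return to C4-C8 and C7-C1, near the close of the stretch. The point at 99% of the stretch of the path in which the bonds change has an electronic energy at B3LYP-D3(BJ)/def2-SVP in the gas phase of 45.2 kcal/mol below the complex of the two partners, with 1.61 Å for C4-C8 (bond order 0.93), 1.55 Å for C7-C1 (0.96). The path goes on beyond the point at 99% of that stretch: the energy there is still 20.7 kcal/mol above the minimum at the product end of the path. For the whole step I take a reaction energy of -65.9 kcal/mol between the minima at the two ends of the path, in electronic energy at B3LYP-D3(BJ)/def2-SVP in the gas phase.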